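At the reactant end of the path, before any bond has started to change, there is one neutral molecule, a five-membered ring of four carbons and one oxygen with an aryl group on it: `Clc1ccc([C:6]2=[CH:9][C:4](=[O:2])[C:1](=[O:10])[O:7]2)cc1`. The whole change as drawn is `Clc1ccc([C:6]2=[CH:9][C:4](=[O:2])[C:1](=[O:10])[O:7]2)cc1>>Clc1ccc([C:6]([CH:9]=[C:4]=[O:2])=[O:7])cc1.[C-:1]#[O+:10]`. As drawn, from left to right, this step is a loss of carbon monoxide from a furan-2,3-dione to an alpha-oxoketene.

Consider the ring of the reactant, starting from its oxygen. O7 is bound to C1 and to C6. C1 carries O10 as a carbonyl group, has no other substituent and is joined to C4. C4 carries O2 as a second carbonyl group and is joined to C9. The two carbonyl carbons therefore stand side by side in the ring. C9 bears the one ring hydrogen and is doubly bonded to C6. C6 closes the ring at O7 and also bears the chlorophenyl group, whose chlorine stands para to the ring bond.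

Two bonds break, O7-C1 and C1-C4, and both of them are bonds to C1. As drawn, no new connection between atoms forms. C1 leaves the ring with O10 and nothing else, and this pair of atoms is carbon monoxide, `[C-:1]#[O+:10]`, drawn with a formal negative charge on C1 and a formal positive charge on O10. C1-O10 rises to a triple bond. What remains of the ring is an open chain, the alpha-oxoketene `[O:2]=[C:4]=[CH:9][C:6](=[O:7])c1ccc(Cl)cc1`. In that chain, O7-C6 rises to a double bond, and O7 is now a carbonyl oxygen on C6. C9-C6 drops to a single bond, while C4-C9 rises to a double bond. C6 still carries the chlorophenyl group and C9 still carries its hydrogen. C4 is now bound to C9 and O2 alone, and it is the central carbon of the ketene unit.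

At B3LYP-D3(BJ)/def2-SVP in the gas phase: electronic energies, counted from the minimum at the reactant end of the path; a bond's progress is the share made of its change in Wiberg bond order between the path's two ends. This step's barrier is 28.2 kcal/mol and its reaction energy +19.0 kcal/mol. At the saddle point O7-C1 measures 2.07 Å (bond order 0.25) and C1-C4 measures 2.08 Å (bond order 0.36). There the two breaking bonds have come 67% of their way on the mean; in its class, 158 steps computed alike, the median is 69% and eight of ten lie between 65% and 74%: this step lies inside that span. Of these steps the half with a reaction energy of +18.8 kcal/mol or under has its saddle points at a median of 67%, the other half at 72%: in this class the bonds have come less far at the saddle points of the less uphill steps; this step is of the more uphill half. Its class beside two others computed alike, in the order of their median reaction energies; each gives that median and the median of how far the bonds have come at the saddle points: a 1,3-dipolar cycloaddition of a nitrile ylide to an alkyne, 46 steps: -91.5 kcal/mol, 16%; a rearrangement of an isocyanide to a nitrile, 195 steps: -19.3 kcal/mol, 61%; this step's class, 158 steps: +18.8 kcal/mol, 69%. In 78 of every 100 steps of this step's class the bond that stands in O7-C1's place is further along at the saddle point than the one in C1-C4's, in 0 the other way round; in 22 the two are level or no call can be made; in this step O7-C1 is the further along. A next step of this step's class has 5 points to allow for around the class's median: eight of ten or more of its steps keep within that; less far the less uphill that next step is.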